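Let us start with the bonds, and with the step itself on the board: `N#Cc1cccc([C:1](/[CH:9]=[CH:3]\[CH:11]=[CH2:6])=[CH:8]/[CH:5]=[CH2:2])c1>>N#Cc1cccc([C:1]2=[CH:9]/[CH:3]=[CH:11]\[CH2:6][CH2:2]/[CH:5]=[CH:8]\2)c1`. C6-C2 forms, and it joins the two methylene ends of the chain. Along the chain, C11-C3 rises to a double bond, C9-C1 rises to a double bond and C8-C5 rises to a double bond. In the same step C6-C11 drops to a single bond, C3-C9 drops to a single bond, C1-C8 drops to a single bond and C5-C2 drops to a single bond. Reading round the product, we count eight carbons in the new ring, and the aryl group with its cyano substituent stays on the ring carbon that carried it in the chain.

What do we want to know? How high is the saddle point between these two ends? From which point on the energy surface do we count it? How much does that number move with the method we pick, and how much when we surround the molecule with a solvent model? And where does the step land?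

The step drawn here, read from left to right, is an 8 pi electrocyclic ring closure of an octatetraene. The barrier is counted from the lowest conformer of the tetraene; the reactant end of the computed path is a coiled form of the chain that lies above that conformer, so a height counted from that end is smaller and is not the barrier of the reaction.

Before we write any height on the board, we fix one convention: unless something else is named, barriers are counted from the reactant at its lowest located minimum and given in electronic energy, in the gas phase, at ωB97M-V/def2-TZVP//B3LYP-D3(BJ)/def2-SVP. The calculation places the saddle point of the step at a barrier of 16.5 kcal/mol in electronic energy above the reactant at its lowest located minimum at ωB97M-V/def2-TZVP//B3LYP-D3(BJ)/def2-SVP in the gas phase.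

Now we vary the method, and keeping the structures of the saddle point and of the minima on both sides as B3LYP-D3(BJ)/def2-SVP gave them, the barrier in electronic energy above the reactant at its lowest located minimum in the gas phase is 12.4 kcal/mol at B3LYP-D3(BJ)/def2-SVP, 15.2 kcal/mol at M06-2X/6-311+G(d,p), 14.1 kcal/mol at M06-2X/6-31G(d), 11.5 kcal/mol at PBE0-D3(BJ)/def2-SVP and 16.5 kcal/mol at ωB97M-V/def2-TZVP. Each of these values can be read against the method that produced the geometry, and we take them one at a time. In the calculation, from B3LYP-D3(BJ)/def2-SVP to M06-2X/6-311+G(d,p)//B3LYP-D3(BJ)/def2-SVP the barrier, counted from the reactant at its lowest located minimum, rises by 2.8 kcal/mol; both barriers are in electronic energy in the gas phase. Next to it on the board, from B3LYP-D3(BJ)/def2-SVP to M06-2X/6-31G(d)//B3LYP-D3(BJ)/def2-SVP the barrier, counted from the reactant at its lowest located minimum, rises by 1.7 kcal/mol; both barriers are in electronic energy in the gas phase. For the remaining comparison of this kind, from B3LYP-D3(BJ)/def2-SVP to PBE0-D3(BJ)/def2-SVP//B3LYP-D3(BJ)/def2-SVP the barrier, counted from the reactant at its lowest located minimum, moves by 0.9 kcal/mol: the two values count as about the same; both barriers are in electronic energy in the gas phase.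

One more variation stays on our list, the medium, and for this we go back to the method of the geometry. We begin at the top of the board, where going from the gas phase to a conductor-like polarizable continuum model of acetonitrile at B3LYP-D3(BJ)/def2-SVP, in electronic energy, moves the barrier, counted from the reactant at its lowest located minimum, by 0.6 kcal/mol: the two values count as about the same. Right beside it, going from the gas phase to the SMD (solvation model based on density) continuum model of acetonitrile at B3LYP-D3(BJ)/def2-SVP, in electronic energy, moves the barrier, counted from the reactant at its lowest located minimum, by 0.1 kcal/mol: the two values count as about the same. On the line below, going from the gas phase to a conductor-like polarizable continuum model of toluene at B3LYP-D3(BJ)/def2-SVP, in electronic energy, moves the barrier, counted from the reactant at its lowest located minimum, by 0.3 kcal/mol: the two values count as about the same. Next to that, going from the gas phase to the SMD (solvation model based on density) continuum model of toluene at B3LYP-D3(BJ)/def2-SVP, in electronic energy, moves the barrier, counted from the reactant at its lowest located minimum, by 0.4 kcal/mol: the two values count as about the same.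

Where does the step lead once the ring is closed? The path has a reaction energy that comes to -23.4 kcal/mol in electronic energy between the minima at the two ends of the path at B3LYP-D3(BJ)/def2-SVP in the gas phase. The step has a reaction energy that comes to -25.1 kcal/mol in electronic energy between the minima at the two ends of the path at ωB97M-V/def2-TZVP//B3LYP-D3(BJ)/def2-SVP in the gas phase.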